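In `CCC(C)=[C:5]=[O:6]`, the central ketene carbon C5 carries O6 as its terminal atom, and its other neighbour is a carbon bearing an ethyl group and a methyl group. In `C[C:3](F)=[C:4]=O`, C3 itself bears a fluorine and a methyl group and is doubly bonded to C4, whose other neighbour is a terminal oxygen. The substituents of the second molecule thus sit directly on a reacting atom, while those of the first sit one atom away from C5.

The product `CC/C(C)=[C:5]1/[O:6][C:4](=O)[C@@:3]1(C)F` contains a four-membered ring. Its members are C3, C4, O6 and C5. Two bonds form, C3-C5 and C4-O6. The drawn C3-C4 double bond drops to a single bond, and C5-O6 drops to a single bond as well. Outside the ring, C5 keeps a double bond to the carbon with the ethyl and methyl groups, C4 keeps its terminal oxygen as a carbonyl group, and C3 ends with fluorine, methyl, C4 and C5 as its four substituents.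

As drawn, from left to right, this step is a [2+2] cycloaddition of two ketenes to a 4-alkylidene beta-lactone (the diketene type).

A forecaster working from these drawings alone would start from the polarity of the ketene unit. The forecaster reasoned that the central carbon of a ketene would be electrophilic and its alpha carbon nucleophilic. It thought that C3 would stay the donor end in spite of its fluorine. From the structures one would therefore expect the first contact between C3 and C5. O6 would then act as a donor and C4 as an acceptor, and C4-O6 would close behind the first bond. A single transition state was expected, with the second bond forming in a distinct later phase, so that the path would run in two stages. The forecaster judged that this transition state would be central. The forecaster reasoned that the substituents on both reacting carbons and the closing ring would fix the height of the barrier, and it guessed a figure for that height.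

Two conventions apply to everything below. Here, energies are given in electronic energy at B3LYP-D3(BJ)/def2-SVP in the gas phase, unless something else is named, and a barrier is counted from the complex of the two partners. Likewise, the bond orders are of Wiberg's kind, in the IAO basis.

The path can now be followed from the reactant end. Three questions stand in order: where the saddle point lies, how high it is, and whether the two new bonds change at once. Where, then, is the saddle point? The transition state lies at 28% of the stretch of the path in which the bonds change. Its height comes next. The climb comes out as a barrier of 19.9 kcal/mol in electronic energy above the complex of the two partners at B3LYP-D3(BJ)/def2-SVP in the gas phase. Beside it stands a barrier of 20.7 kcal/mol in electronic energy above the complex of the two partners at ωB97M-V/def2-TZVP//B3LYP-D3(BJ)/def2-SVP in the gas phase. The blind forecast of 25.0 kcal/mol for the barrier in electronic energy above the complex of the two partners at B3LYP-D3(BJ)/def2-SVP in the gas phase lies 5.1 kcal/mol over the calculated value. On where the saddle point sits, the blind forecast that the transition state would be central does not hold: judged by how far the bond changes have come, the transition state is early. In the optimised saddle-point structure, C3-C5 is further along than C4-O6 at the transition state.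

What to look at next is the pair of new ring bonds beyond the saddle point, with their lengths and bond orders read side by side. Next on the path, 51% into the stretch of the path in which the bonds change, the electronic energy at B3LYP-D3(BJ)/def2-SVP in the gas phase stands at 7.1 kcal/mol above the complex of the two partners; C3-C5 is 1.68 Å long (bond order 0.77), C4-O6 is 1.98 Å long (0.42).

Do the two new bonds change at once, or one after the other? C3-C5 reaches half of its change at 34% of the stretch of the path in which the bonds change, while C4-O6 reaches half of its change at 58% of that stretch. The blind forecast that C3-C5 would change before C4-O6 along the path holds: along the path C4-O6 lags behind C3-C5. The shape of the path remains: the forecast that the path would run in two stages does not hold: the path runs in one stage.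

The same two ring bonds can be read once more at a final point of the stretch. There, 99% into the stretch of the path in which the bonds change, the electronic energy at B3LYP-D3(BJ)/def2-SVP in the gas phase stands at 23.5 kcal/mol below the complex of the two partners; C3-C5 is 1.52 Å long (bond order 0.94), C4-O6 is 1.41 Å long (0.94).

The point at 99% of that stretch is not the path's end: its energy stands 14.5 kcal/mol above the minimum at the product end of the path. The step carries a -38.0 kcal/mol reaction energy in electronic energy between the minima at the two ends of the path at B3LYP-D3(BJ)/def2-SVP in the gas phase.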